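Which bonds have to be made and which broken, and between which atoms, in this reaction: `C[C:8]#[N+:4][N-:3]c1ccccc1.CS[C:9]#[C:5]C>>CS[c:9]1[c:8](C)[n:4][n:3](-c2ccccc2)[c:5]1C`? As drawn, from left to right, this step is a 1,3-dipolar cycloaddition of a nitrile imine to an alkyne. Two bonds form, and you can read them off the labels: C8-C9 and N3-C5. And what breaks? No bond is drawn as breaking apart; the change on that side lies in two triple bonds, C8-N4 and C9-C5.

Take the nitrile imine on the left. A methyl group sits on C8, the triple bond C8-N4 comes next, and N4 is joined to N3, which carries a phenyl group. Where are the formal charges? N4 has the plus and N3 has the minus. Now the alkyne: C9 carries a methylthio group, bonded through its sulfur, and C5 carries a methyl group. Which end meets which? You pair C8 with C9, the carbon that bears sulfur, and N3 with C5, the carbon that bears the methyl group. What stands on the right of the arrow? A pyrazole, a five-membered ring of N3, N4, C8, C9 and C5, with no formal charges left. In one way of drawing that ring, C8-N4 and C9-C5 are its two double bonds.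

The barriers told here are electronic energies, all at B3LYP-D3(BJ)/def2-SVP; the zero of every barrier is the separated molecules; every structure stays as optimised in the gas phase; a solvent model changes the energy alone. For this step the calculation gives a barrier of 2.4 kcal/mol in the gas phase and of 3.8 kcal/mol in a conductor-like polarizable continuum model of toluene; that makes a shift of +1.4 kcal/mol. Looking at all 341 counted steps of this class, this change of medium moves the barrier by +1.2 kcal/mol in the median; +0.8 kcal/mol to +1.7 kcal/mol covers eight of ten steps; this step belongs to those counted and lies within that span. Turning to a further step of this class, the class's rule gives that step's barrier in the conductor-like model of toluene as the one in the gas phase plus 1.2 kcal/mol, plus or minus 0.5 kcal/mol, the span's greatest distance from the median; such a margin leaves the continuum model's own error aside. On the present step 2.4 kcal/mol plus 1.2 kcal/mol comes out at 3.6 kcal/mol, and the calculation in the conductor-like model of toluene has 3.8 kcal/mol, so that 0.2 kcal/mol lies between the two, inside the margin; without the 1.2 kcal/mol of the rule the gap is 1.4 kcal/mol.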